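The step as drawn, for later me: `C[C:4](C)([CH:3]=O)/[C:2](N)=[CH:6]/N>>C[C:4](C)=[C:2](N)[C@@H:6](N)[CH:3]=O`. On the left, C4 is a quaternary carbon: it holds two methyl groups, the formyl carbon C3 and C2. C2 holds an amino group and is double-bonded to C6, and C6 holds the second amino group and one hydrogen. On the right, the formyl carbon C3 is bonded to C6, which now carries four different groups, and C4 keeps its two methyl groups.

Reading the two sides against each other: C3-C6 forms and C4-C3 breaks. C4-C2 rises to a double bond, and C2-C6 drops to a single bond. So the formyl group has moved from C4 to C6, with C2 between them. Each amino group stays on its carbon. At the saddle point the reacting atoms form a ring of four atoms: C3, C4, C2 and C6.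

The saddle point and the minima on both sides were optimised at B3LYP-D3(BJ)/def2-SVP in gas phase. Every other level here is a single point on those geometries: B3LYP/def2-SVP, M06-2X/def2-TZVP and ωB97M-V/def2-TZVP. How high is the barrier for taking the formyl group across? How far does that number differ from level to level? And where do the two ends of the path lie relative to each other?

Convention for everything below: unless something else is named, an energy here is an electronic energy at B3LYP-D3(BJ)/def2-SVP in the gas phase, and a barrier is counted from the minimum at the reactant end of the path.

I take the shifts before the barriers, one single point at a time. In electronic energy in the gas phase, the change from B3LYP-D3(BJ)/def2-SVP to B3LYP/def2-SVP//B3LYP-D3(BJ)/def2-SVP moves the barrier, counted from the minimum at the reactant end of the path, by 0.2 kcal/mol, which counts as about the same. Now the second single point, on the same geometries. In electronic energy in the gas phase, the change from B3LYP-D3(BJ)/def2-SVP to M06-2X/def2-TZVP//B3LYP-D3(BJ)/def2-SVP moves the barrier, counted from the minimum at the reactant end of the path, by 0.5 kcal/mol, which counts as about the same. And the third one. In electronic energy in the gas phase, the change from B3LYP-D3(BJ)/def2-SVP to ωB97M-V/def2-TZVP//B3LYP-D3(BJ)/def2-SVP moves the barrier, counted from the minimum at the reactant end of the path, by 0.5 kcal/mol, which counts as about the same.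

Now the barriers themselves, with the geometry's own level in front and the single points in the same order. The barrier in electronic energy above the minimum at the reactant end of the path in the gas phase, always with the saddle point and the minima on both sides as optimised at B3LYP-D3(BJ)/def2-SVP, comes to 35.2 kcal/mol at B3LYP-D3(BJ)/def2-SVP, 35.0 kcal/mol at B3LYP/def2-SVP, 34.7 kcal/mol at M06-2X/def2-TZVP and 34.7 kcal/mol at ωB97M-V/def2-TZVP.

That leaves the two ends of the path, reactant and product with the formyl group on C4 and on C6. Which end lies lower? The optimised minima carry a reaction energy of -1.2 kcal/mol in electronic energy between the minima at the two ends of the path at B3LYP-D3(BJ)/def2-SVP in the gas phase. The first single point brings a reaction energy of -2.3 kcal/mol in electronic energy between the minima at the two ends of the path at B3LYP/def2-SVP//B3LYP-D3(BJ)/def2-SVP in the gas phase. With the second comes a reaction energy of 0.0 kcal/mol in electronic energy between the minima at the two ends of the path at M06-2X/def2-TZVP//B3LYP-D3(BJ)/def2-SVP in the gas phase. The third brings a reaction energy of -0.8 kcal/mol in electronic energy between the minima at the two ends of the path at ωB97M-V/def2-TZVP//B3LYP-D3(BJ)/def2-SVP in the gas phase.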